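`FC(F)(F)[C:6]#[N+:9][O-:2].C/[CH:7]=[N:3]/c1ccc(Cl)cc1>>C[C@@H:7]1[O:2][N:9]=[C:6](C(F)(F)F)[N:3]1c1ccc(Cl)cc1`

`C=C[C:6]#[N+:9][O-:2].C/[CH:7]=[N:3]/c1ccc(Cl)cc1>>C=C[C:6]1=[N:9][O:2][C@H:7](C)[N:3]1c1ccc(Cl)cc1`

The two reactions drawn here belong to one class: read from left to right, each is a 1,3-dipolar cycloaddition of a nitrile oxide to an imine.

The single change between the two structures is the group on C6: the trifluoromethyl member carries a trifluoromethyl group there, and the vinyl member carries a vinyl group. Each reaction joins two molecules. One is a nitrile oxide, in which C6 is triply bonded to N9 and N9 is bonded to O2, with a formal positive charge on N9 and a formal negative charge on O2. The other, identical in both members, is an imine: C7 is doubly bonded to N3, C7 carries a methyl group and a hydrogen, and N3 carries a para-chlorophenyl ring.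

In both members two bonds form, C6-N3 and O2-C7. N3-C7 drops to a single bond. C6-N9 is drawn triple in the nitrile oxide and double in the product. No bond is drawn as breaking. The varied group sits directly on C6, an atom that gains a bond, and its own atoms belong to neither new bond.

Each product is a five-membered ring running O2, N9, C6, N3, C7 and back to O2, with no formal charge. The ring keeps the varied group on C6, the para-chlorophenyl ring on N3, and the methyl group on C7, which is a stereocentre as drawn.

Which barrier is the lower is said only for gaps over 1.0 kcal/mol; no structure is optimised anew in the solvent model: the geometries are the gas-phase ones; both members' barriers are counted from the separated molecules; the kind of energy and the level stay the same throughout: electronic energy, at B3LYP-D3(BJ)/def2-SVP.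

In the gas phase the barrier is 2.4 kcal/mol for the trifluoromethyl member and 3.9 kcal/mol for the vinyl member: the two lie 1.5 kcal/mol apart, and the trifluoromethyl member has the lower barrier.

In a conductor-like polarizable continuum model of toluene one finds a barrier of 2.9 kcal/mol for the trifluoromethyl member and of 5.2 kcal/mol for the vinyl member: the trifluoromethyl member has the lower one, by 2.3 kcal/mol.

Set against the gas phase, the conductor-like model of toluene moves the trifluoromethyl member's barrier by +0.5 kcal/mol and the vinyl member's by +1.3 kcal/mol: the gap (the vinyl member's barrier less the trifluoromethyl member's) goes from +1.5 kcal/mol to +2.3 kcal/mol and so moves by 0.8 kcal/mol.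

For the 69 pairs counted in this class, which 60 reactions make up, a gap moves by 0.2 kcal/mol in the median where a barrier moves by 1.3 kcal/mol (sizes alone), and by 0.9 kcal/mol or less in eight pairs of ten; 58 of the pairs have a gap that is called in the gas phase: in the conductor-like model of toluene the order is kept in 54 of these, turned round in none and too close to call in 4; this pair is one of those counted.

When a further pair of the class is taken up, carry the gap over from the gas phase to the conductor-like model of toluene unchanged and allow 0.9 kcal/mol, which covers eight cases of ten; a single barrier is another matter: its median move, 1.3 kcal/mol, is at least twice the gap's, 0.2 kcal/mol; these numbers leave aside how near the continuum model comes to the truth.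

The gap of this pair moves by 0.8 kcal/mol, which lies within the 0.9 kcal/mol of eight in ten; and the order stands: the lower barrier is the trifluoromethyl member's in the gas phase and in the conductor-like model of toluene.

How often such an estimate holds was counted on some computed cases of the class; for further cases it may hold less often.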